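Straight off the drawing, the groups at the reacting atoms of `C[CH2:4][CH:9]=O>>C[CH:4]=[C:9]=O.[H][H]`: a methyl group on C4, an oxygen double-bonded to C9. In this step, as in every member of its class, a hydrogen-hydrogen bond forms, two carbon-hydrogen bonds break and a carbon-carbon single bond becomes a double bond; the members are steps that start from one molecule, all from two public data sets and recomputed here. For the class it counts which bonds change and which of them share an atom, nothing else in the molecule; no member has more than 9 non-hydrogen atoms.

Note to self on what each molecule is: the reactant is propanal, a three-carbon aldehyde, with C4 as its methylene carbon and C9 as its aldehyde carbon. C4 carries two hydrogens, H4 and one unlabelled; C9 carries one hydrogen, H9. The hydrogens that react sit on neighbouring carbons, so the chain of bonds between them runs H4 to C4 to C9 to H9. Three bonds of that chain change: C4-H4 breaks, C9-H9 breaks, and C4-C9 rises to a double bond. H4-H9 forms as the new bond between the two ends. At the saddle point these reacting atoms form a ring of four atoms. One molecule on the left, two on the right. The first product is dihydrogen, made of H9 and H4. The second is methylketene: C4 now bears the methyl group and one hydrogen, and C9 bears no hydrogen, with two double bonds, one to C4 and one to the oxygen.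

In this class one molecule passes through the saddle point; level, geometries and harmonic frequencies: B3LYP-D3(BJ)/def2-SVP, gas phase; both barriers count from the minimum at the reactant end of the path. To the electronic barrier is added the change in zero-point energy, the energy that a molecule's vibrations keep even at absolute zero. -6.0 kcal/mol: that is the correction of this step, whose barrier is 78.8 kcal/mol in electronic energy and 72.8 kcal/mol with zero-point energy. -6.7 kcal/mol is the median correction over 87 of the class's steps, and -7.6 kcal/mol to -5.9 kcal/mol holds four in five of them; the step told here lies inside that range. With only the electronic barrier of a further step in hand: take off 6.7 kcal/mol, keep 0.9 kcal/mol as margin; at least four of five counted steps lay inside. Checked on this step itself: 72.1 kcal/mol from the rule, 72.8 kcal/mol from the calculation, a distance of 0.7 kcal/mol, inside the margin.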